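Two bonds have to be made when `[N-:3]=[N+:6]=[O:7]` meets `CC[CH:9]=[C:8](C)C`: one from O7 to a carbon, and one from N3 to a carbon. The carbons on offer are C8, which carries two methyl groups, and C9, which carries a hydrogen and an ethyl group. No atom leaves either molecule, and no bond is broken outright. What gives way is bonding inside the two molecules: C8-C9 drops to a single bond, and O7-N6 drops to a single bond. N3-N6 is drawn double on both sides of the reaction.

Two pairings are possible, and they differ in which carbon goes to which end of the three-atom chain. One joins O7 to C8 and N3 to C9: `[N-:3]=[N+:6]=[O:7].CC[CH:9]=[C:8](C)C>>CC[C@@H:9]1[N:3]=[N:6][O:7][C:8]1(C)C`. It goes by the name of the methyl-bearing carbon at oxygen path. The other joins O7 to C9 and N3 to C8: `[N-:3]=[N+:6]=[O:7].CC[CH:9]=[C:8](C)C>>CC[C@H:9]1[O:7][N:6]=[N:3][C:8]1(C)C`. Its name is the methyl-bearing carbon at nitrogen path. Each pairing closes a ring of five atoms, N3, N6, O7, C8 and C9, with N3 and N6 doubly bonded. The products `CC[C@@H:9]1[N:3]=[N:6][O:7][C:8]1(C)C` and `CC[C@H:9]1[O:7][N:6]=[N:3][C:8]1(C)C` differ in which carbon stands next to O7.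

By bond order is meant the Wiberg bond order in the IAO basis, by charge the IAO charge, at B3LYP-D3(BJ)/def2-SVP. With those terms in place, three things are open. How far has each new bond come at the transition state of each path? What barrier does each path show? And do the two transition states differ in where charge sits?

Take the pairing of O7 with C8. At the transition state of this path the reacting atoms form a ring of five atoms. O7-C8 has covered 31% of the way to its product bond order at the transition state of the methyl-bearing carbon at oxygen path, and N3-C9 has covered 44% of the way to its product bond order.

Now the pairing of O7 with C9. Here too the reacting atoms form a ring of five atoms at the transition state. O7-C9 has covered 33% of the way to its product bond order at the transition state of the methyl-bearing carbon at nitrogen path, and N3-C8 has covered 43% of the way to its product bond order. Where on each path does the saddle point stand? The transition state is early in both paths.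

With both structures in hand, the question is how high they stand. Unless something else is named, barriers are counted from the separated molecules and given in electronic energy, in the gas phase, at ωB97M-V/def2-TZVP//B3LYP-D3(BJ)/def2-SVP. On that footing, the barrier in electronic energy above the separated molecules at ωB97M-V/def2-TZVP//B3LYP-D3(BJ)/def2-SVP in the gas phase on the methyl-bearing carbon at oxygen path, 27.5 kcal/mol, and that on the methyl-bearing carbon at nitrogen path, 28.1 kcal/mol, are about the same.

Does the gap between the two barriers allow a verdict? In the calculation, the barrier in electronic energy above the separated molecules at ωB97M-V/def2-TZVP//B3LYP-D3(BJ)/def2-SVP in the gas phase of the methyl-bearing carbon at nitrogen path and that of the methyl-bearing carbon at oxygen path lie 0.6 kcal/mol apart, which counts as about the same. For the verdict, then, the methyl-bearing carbon at oxygen path and the methyl-bearing carbon at nitrogen path lie too close to name a winner.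

What of the two products? Each holds the five-membered ring, and they differ in which carbon is bonded to which end of the chain. The reaction energy in electronic energy between the separate, relaxed molecules of the two sides at ωB97M-V/def2-TZVP//B3LYP-D3(BJ)/def2-SVP in the gas phase on the methyl-bearing carbon at oxygen path, -15.7 kcal/mol, and that on the methyl-bearing carbon at nitrogen path, -15.4 kcal/mol, are about the same.

What sets the two transition states apart in charge? Take the two end atoms of `[N-:3]=[N+:6]=[O:7]`: the two paths are about the same in the charge on O7 and the charge on N3, all at the transition state. Attention turns to C8 and C9, the two atoms of the drawn double bond. One saddle point carries a charge of 0.10 e on C8 at the transition state of the methyl-bearing carbon at oxygen path, and beside it stands a charge of -0.12 e on C9. The other carries a charge of 0.04 e on C8 at the transition state of the methyl-bearing carbon at nitrogen path, and beside it stands a charge of -0.06 e on C9.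

Beyond these charges, the calculation holds a second pair of barriers, and the barrier in electronic energy above the separated molecules at B3LYP-D3(BJ)/def2-SVP in the gas phase on the methyl-bearing carbon at oxygen path, 21.8 kcal/mol, and that on the methyl-bearing carbon at nitrogen path, 22.5 kcal/mol, are about the same.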